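The forecaster could see the structures, the bonds that change, the level and the medium; it could see no number of the calculation. The step is drawn as `C[N:9]([N:6]=[C:4]=N)[CH3:5]>>[H]/N=[C-:4]/[N+:6](=[N:9]\C)[CH3:5]`. In the reactant N9 bears two methyl groups, one of them C5, and a single bond joins N9 to N6. N6 is doubly bonded to C4, and C4 is doubly bonded to a terminal nitrogen. In the product C5 stands on N6, N9 keeps the other methyl group, N6 bears a formal positive charge and C4 a formal negative one. The C5-N9 bond breaks and the C5-N6 bond forms, while N9-N6 rises to a double bond and N6-C4 drops to a single bond.

The forecaster pictured C5 bridging N9 and N6 in a three-centre arrangement. The forecaster reasoned that the charge separation of the product would make the step costly. It expected a saddle resembling the product, a late transition state with C5-N6 shorter than C5-N9. The forecaster thought a methyl group would be a poor migrating group because its carbon would have to become partly pentacoordinate. The forecaster concluded that this and the uphill balance should both weigh on the barrier. The forecaster judged that the late character should set the lengths of both partial bonds.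

Turning to the calculation, the path runs in one stage, and at the transition state three of the four labelled atoms form a ring, with a changing bond outside it. The optimised saddle point has a single imaginary frequency of 787i cm-1. C5-N6 makes up 80% of the stretching of the two forming and breaking bonds in the imaginary mode, and C5-N9 makes up 20% of the stretching of the two forming and breaking bonds in the imaginary mode.

The new bond comes into view with C5-N6 measuring 1.82 Å at the transition state, and the path ends with C5-N6 measuring 1.47 Å at the product end of the path. The blind forecast of 1.90 Å for C5-N6 at the transition state came out 0.08 Å too long, which counts as a hit.

At the other nitrogen the path opens with C5-N9 measuring 1.45 Å at the reactant end of the path, and the saddle point has C5-N9 measuring 2.01 Å at the transition state. The forecast of 2.05 Å for C5-N9 came out 0.04 Å too long, which counts as a hit. Set side by side, C5-N9 at the transition state, 2.01 Å, is longer than C5-N6, 1.82 Å.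

Lengths alone leave open how far the electronic change has gone. For that question, by bond order is meant the Wiberg bond order in the IAO basis, by charge the IAO charge, at B3LYP-D3(BJ)/def2-SVP. On the atom that C5 leaves, the calculation has N9 with a charge of -0.10 e at the reactant end of the path and N9 with a charge of -0.31 e at the transition state. On the atom that receives it, the calculation has N6 with a charge of -0.22 e at the reactant end of the path and N6 with a charge of -0.11 e at the transition state. The migrating carbon itself appears as C5 with a charge of -0.27 e at the reactant end of the path and C5 with a charge of -0.19 e at the transition state.

The two bonds that C5 makes and breaks show a bond order of 0.48 for C5-N6 and a bond order of 0.40 for C5-N9. Along the chain of heavy atoms the saddle point has a bond order of 1.72 for N6-C4 and a bond order of 1.05 for N9-N6. C5-N6 has covered 50% of the way to its product bond order, and C5-N9 has covered 61% of the way to its product bond order. On average the two forming and breaking bonds stand at 56% of their change in bond order. The blind forecast that the transition state would be late does not hold: the transition state is central.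

The energies remain. For these, what follows is electronic energy at ωB97M-V/def2-TZVP on geometries from B3LYP-D3(BJ)/def2-SVP in the gas phase wherever nothing else is named, with each barrier counted from the minimum at the reactant end of the path. Between the two structures the calculation has a reaction energy in electronic energy between the minima at the two ends of the path at ωB97M-V/def2-TZVP//B3LYP-D3(BJ)/def2-SVP in the gas phase that comes to 38.7 kcal/mol. The climb to the saddle point is a barrier in electronic energy above the minimum at the reactant end of the path at ωB97M-V/def2-TZVP//B3LYP-D3(BJ)/def2-SVP in the gas phase that comes to 94.8 kcal/mol. The blind forecast of 48.0 kcal/mol for the barrier in electronic energy above the minimum at the reactant end of the path at ωB97M-V/def2-TZVP//B3LYP-D3(BJ)/def2-SVP in the gas phase came out 46.8 kcal/mol too low.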